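Study notes on one step, kept so I can find it again: `CO[C:9]1=[C:8](Cl)[CH2:4][O:2][C:1](=O)[CH2:7]1>>CO[C:9]([C:8](Cl)=[CH2:4])=[CH2:7].O=[C:1]=[O:2]`.

The forecaster pictured one single event in which the ring would split into a diene and carbon dioxide. The step drawn here, read from left to right, is a retro-hetero-Diels-Alder loss of carbon dioxide from a 3,6-dihydro-2-pyranone to a diene.

Reading the drawing: going round the ring there are six atoms, C1, O2, C4, C8, C9 and C7. C1 carries the carbonyl oxygen, C8 carries the chlorine and C9 carries the methoxy group. C8 and C9 share the ring's double bond. C7-C1 breaks and C4-O2 breaks, two bonds in all. C7-C9 rises to a double bond, C8-C4 rises to a double bond, and C9-C8 drops to a single bond. O2-C1 rises to a double bond in the carbon dioxide. That leaves C4 and C7 as the methylene ends of the diene.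

On the barrier, the forecaster reasoned that two strong single bonds must break in exchange for new double bonds and very stable carbon dioxide. It reasoned that the ring had no further driving force to gain. The forecaster judged its barrier from that balance.

On the lengths, the forecaster expected the methoxy group on C9 to support positive character at C4 as C4-O2 stretched. The chlorine on C8 was thought to do nothing against this. Breaking C7-C1 would leave negative character on C7, which the forecaster mistakenly took to have no stabilising group nearby, though C7 is allylic and the charge can spread to C8. The forecaster mistook positive character on the acyl carbon C1 for the alternative, when it is the other half of the same polarisation, and judged that poor too. The forecaster concluded that C4-O2 would be stretched well beyond C7-C1, and that C7-C1 would lengthen only moderately.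

On the look of the saddle point, the forecaster reasoned that neither bond would be close to fully broken, and it concluded that the transition state would be central.

Now the calculation, with the convention for the energies fixed once: what follows is enthalpy at PBE0-D3(BJ)/def2-TZVP on geometries from B3LYP-D3(BJ)/def2-SVP in the gas phase wherever nothing else is named, with each barrier counted from the reactant at its lowest located minimum. Between the two sides of the drawing stands a reaction energy of -2.3 kcal/mol in enthalpy between the separate, relaxed molecules of the two sides at PBE0-D3(BJ)/def2-TZVP//B3LYP-D3(BJ)/def2-SVP in the gas phase.

A note on the medium, as a shift on the barrier. Going from the gas phase to the SMD (solvation model based on density) continuum model of acetonitrile at B3LYP-D3(BJ)/def2-SVP, in electronic energy, lowers the barrier, counted from the reactant at its lowest located minimum, by 4.7 kcal/mol. Going from the gas phase to the SMD (solvation model based on density) continuum model of toluene at B3LYP-D3(BJ)/def2-SVP, in electronic energy, lowers the barrier, counted from the reactant at its lowest located minimum, by 1.9 kcal/mol.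

Then the barrier itself, across the levels. With the saddle point and the minima on both sides kept as optimised at B3LYP-D3(BJ)/def2-SVP, the barrier in enthalpy above the reactant at its lowest located minimum in the gas phase comes to 30.3 kcal/mol at B3LYP-D3(BJ)/def2-SVP, 28.4 kcal/mol at B3LYP-D3(BJ)/6-31G(d), 35.1 kcal/mol at M06-2X/6-311+G(d,p), 35.9 kcal/mol at M06-2X/def2-TZVP and 31.5 kcal/mol at PBE0-D3(BJ)/def2-TZVP. The blind forecast of 37.0 kcal/mol for the barrier in enthalpy above the reactant at its lowest located minimum at PBE0-D3(BJ)/def2-TZVP//B3LYP-D3(BJ)/def2-SVP in the gas phase was 5.5 kcal/mol too high.

Next, the geometry of the two breaking bonds, starting with the carbon-carbon one. The path has C7-C1 at 1.52 Å at the reactant end of the path, then C7-C1 at 1.68 Å at the transition state. The forecast of 2.05 Å for C7-C1 was 0.37 Å too long.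

The carbon-oxygen bond shows C4-O2 at 1.42 Å at the reactant end of the path, then C4-O2 at 2.19 Å at the transition state. The forecast of 2.22 Å for C4-O2 was 0.03 Å too long, which counts as a hit.

How far have the bonds come at the saddle point? The charges are IAO charges and the bond orders are of Wiberg's kind, in the IAO basis, at B3LYP-D3(BJ)/def2-SVP. The saddle point carries a C7-C1 bond order of 0.72 at the transition state and a C4-O2 bond order of 0.29. Around the ring it has a C7-C9 bond order of 1.16 and a C8-C4 bond order of 1.51. The carbon dioxide unit has an O2-C1 bond order of 1.47, and the old ring double bond has a C9-C8 bond order of 1.28.

The path runs in one stage. Along the path C4-O2 changes before C7-C1. C7-C1 has made 25% of its change in bond order at the transition state, and C4-O2 has made 70% of its change in bond order. On average the two breaking bonds stand at 47% of their change in bond order, and the step comes out with a synchronicity of 0.53 at the transition state. The blind forecast that the transition state would be central holds: the saddle point is central.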